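`CC(=O)/[CH:4]=[N+:6](\C)[CH2-:5].O=C[CH:2]=[CH2:9]`

Student: What happens, bond by bond, in this step?

Tutor: Two bonds have to be made, C4-C9 and C5-C2, and C9-C2 and C4-N6 each drop to a single bond. No bond breaks. Here is the reaction as drawn, with the reacting atoms labelled: `CC(=O)/[CH:4]=[N+:6](\C)[CH2-:5].O=C[CH:2]=[CH2:9]>>CC(=O)[C@H:4]1[N:6](C)[CH2:5][C@H:2](C=O)[CH2:9]1`.

The step drawn here, read from left to right, is a 1,3-dipolar cycloaddition of an azomethine ylide to an alkene.

Let us read the partners one at a time. One partner is `CC(=O)/[CH:4]=[N+:6](\C)[CH2-:5]`. C4 carries the acetyl group and one hydrogen, and it is drawn double-bonded to N6. N6 bears a methyl group and the positive formal charge. C5 is a methylene end with the negative formal charge, attached to N6. The other partner is `O=C[CH:2]=[CH2:9]`. C2 carries the formyl group and is drawn double-bonded to C9, a methylene end.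

Now join the atoms as the drawing asks. C4 links to C9, and C5 links to C2. N6 keeps its bonds to C4, C5 and the methyl group. Walking round from C4, one passes N6, C5, C2 and C9 and arrives back at C4, so a ring closes. The result is `CC(=O)[C@@H:4]1[CH2:9][C@@H:2](C=O)[CH2:5][N:6]1C`, a five-membered ring with one nitrogen in it. N6 carries no formal charge there, and C4 and C2 are drawn as stereocentres bearing the acetyl and the formyl group.

Now we follow the path, and two conventions come in. For all that comes, the level is B3LYP-D3(BJ)/def2-SVP in the gas phase, the energies are given in electronic energy and a barrier is counted from the complex of the two partners, unless something else is named. As for the bonds, by bond order is meant the Wiberg bond order in the IAO basis.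

Watch the carbon pairs that have to join, C4 with C9 and C5 with C2. 2% of the way along the stretch of the path in which the bonds change, the electronic energy at B3LYP-D3(BJ)/def2-SVP in the gas phase lies 0.4 kcal/mol above the complex of the two partners; C4-C9 measures 2.53 Å (bond order 0.17), C5-C2 measures 2.83 Å (0.09).

Where does the transition state lie? The transition state comes at 24% of the stretch of the path in which the bonds change. The two forming bonds have made 21% of their change in bond order at the transition state, on average: by that measure (under 40% early, over 60% late) it is early; where it lies on the way, in per cent of the stretch, is another measure.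

How high is that saddle point? The calculation gives a barrier that comes to 1.2 kcal/mol in electronic energy above the complex of the two partners at B3LYP-D3(BJ)/def2-SVP in the gas phase. Beside it stands a barrier that comes to 1.6 kcal/mol in electronic energy above the complex of the two partners at ωB97M-V/def2-TZVP//B3LYP-D3(BJ)/def2-SVP in the gas phase.

Look again at C4-C9 and C5-C2. 25% of the way along the stretch of the path in which the bonds change, the electronic energy at B3LYP-D3(BJ)/def2-SVP in the gas phase lies 1.2 kcal/mol above the complex of the two partners; C4-C9 measures 2.23 Å (bond order 0.35), C5-C2 measures 2.61 Å (0.19). The path goes on beyond the point at 25% of that stretch: the energy there is still 38.3 kcal/mol above the minimum at the product end of the path. In the calculation the step has a reaction energy that comes to -37.1 kcal/mol in electronic energy between the minima at the two ends of the path at B3LYP-D3(BJ)/def2-SVP in the gas phase.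

Do C4-C9 and C5-C2 change together or one after the other? Along the path C4-C9 changes before C5-C2. Bond by bond, C4-C9 reaches half of its change at 39% of the stretch of the path in which the bonds change, and C5-C2 reaches half of its change at 62% of that stretch. The path runs in one stage. For steps of this kind the more reliable ωB97M-V/def2-TZVP puts the reaction energy about 9 kcal/mol lower than B3LYP-D3(BJ)/def2-SVP does, which would make it about -46 kcal/mol for this step.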